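The bonds to be made and broken can be read off the drawn reaction: `c1cc([C:5]#[N+:7][N-:4][CH:1]=[CH2:3])co1>>c1cc([C:5]2=[N:7][N:4]=[CH:1][CH2:3]2)co1`. As drawn, from left to right, this step is a 1,5-electrocyclisation of an N-vinyl nitrile imine.

C5-C3 is the one new bond, and it joins the two ends of an open chain. No bond breaks as drawn; every other change is a change of bond order. The chain in the reactant runs C5, N7, N4, C1, C3, five atoms in a row. C5 has no hydrogen and carries a furan ring, joined through a ring carbon that is not next to the ring oxygen. C5 is triply bonded to N7, which bears the formal plus charge. N7 is singly bonded to N4, which bears the formal minus charge. N4 carries the vinyl group: C1 is its inner carbon, with one hydrogen, and C3 is its methylene end, with two hydrogens. The furan ring stands outside the chain, and none of its bonds changes.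

C5-N7 goes from a triple bond to a double bond as drawn. N4-C1 rises to a double bond. C1-C3 drops to a single bond. N4-N7 is drawn single on both sides.

The product has a new five-membered ring made of C5, N7, N4, C1 and C3, with the two nitrogens side by side and no formal charge left. C3 is now a ring methylene between C1 and C5, C1 keeps its hydrogen, and C5 keeps the furan ring.

Both barriers are electronic energies in the gas phase, counted from the reactant at its lowest located minimum, on geometries from B3LYP-D3(BJ)/def2-SVP. From B3LYP-D3(BJ)/def2-SVP to B3LYP-D3(BJ)/def2-TZVP this step's barrier goes from 16.6 kcal/mol to 15.2 kcal/mol: by -1.4 kcal/mol. Of its class 100 steps are computed alike: for them that move has a median of -1.2 kcal/mol, and eight of ten lie between -1.5 kcal/mol and -0.8 kcal/mol: this step lies inside that span. The barrier at B3LYP-D3(BJ)/def2-SVP with the class's median added came within 0.4 kcal/mol of the barrier at B3LYP-D3(BJ)/def2-TZVP in eight of ten or more of these steps: allow for as much on a next step of the class. For this step too the sum came within the allowance: 15.4 kcal/mol, 0.2 kcal/mol from its barrier at B3LYP-D3(BJ)/def2-TZVP; taken as it is, the barrier at B3LYP-D3(BJ)/def2-SVP misses that at B3LYP-D3(BJ)/def2-TZVP by 1.4 kcal/mol; this step is one of the 100 steps counted.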